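Which bonds have to be made and broken in `FC(F)(F)Oc1ccccc1[C:4]1=[CH:7][C:9](=[O:5])[C:6](=[O:2])[O:1]1>>FC(F)(F)Oc1ccccc1[C:4]([CH:7]=[C:9]=[O:5])=[O:1].[C-:6]#[O+:2]`: O1-C6, C6-C9, anything else?

As drawn, from left to right, this step is a loss of carbon monoxide from a furan-2,3-dione to an alpha-oxoketene.

O1-C6 and C6-C9 are the two bonds that break, and both belong to C6. The drawing holds no bond between atoms that are unbonded on the left-hand side.

The reactant is a five-membered ring with one oxygen and four carbons in it. The ring oxygen O1 is bonded to C4 and C6. C6 carries the exocyclic oxygen O2 by a double bond and is joined to C9. C9 carries a further exocyclic oxygen, O5, by a double bond and is joined to C7. C7 bears one hydrogen and is doubly bonded to C4. C4 carries the aryl substituent, a benzene ring with a trifluoromethoxy group on the carbon next to the point of attachment.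

The right-hand side holds two molecules. One is carbon monoxide, made of C6 and O2, with a formal negative charge on C6 and a formal positive charge on O2. C6 has three partners on the left, O1, C9 and O2, and O2 is its sole partner on the right, where C6-O2 is drawn triple. The other molecule is an open chain, with C7 joining C4 to C9. O1-C4 rises to a double bond, which makes O1 a ketone oxygen on C4. C7-C4 drops to a single bond. C9-C7 rises to a double bond. C9 stands at the end of the chain as the central carbon of the ketene unit, with double bonds to C7 and O5.

One set of geometries, optimised at B3LYP-D3(BJ)/def2-SVP, serves both levels; the comparison is of electronic energies in the gas phase; reaction energies are differences between the separate, relaxed molecules of the two sides.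

The reaction energy of this step is 21.8 kcal/mol at B3LYP-D3(BJ)/def2-SVP, 15.2 kcal/mol at B3LYP-D3(BJ)/def2-TZVP; the shift is -6.6 kcal/mol.

Within the class, over 350 counted steps, the shift has its median at -6.6 kcal/mol; -7.7 kcal/mol to -6.1 kcal/mol holds eight of ten; this step, one of those counted, lies inside that span.

On a further step of the class, its reaction energy at B3LYP-D3(BJ)/def2-SVP less 6.6 kcal/mol stands for the one at B3LYP-D3(BJ)/def2-TZVP, usually to within 1.1 kcal/mol (how far that span reaches from its median); the margin tells how well the one level can stand in for the other in this class, not how accurate either is.

On this step 21.8 kcal/mol less 6.6 kcal/mol gives 15.2 kcal/mol, which is the value computed at B3LYP-D3(BJ)/def2-TZVP to the tenth.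

How often such an estimate holds was counted on some computed cases of the class; for further cases it may hold less often.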